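On seeing `C=[C:2]([CH:1]=O)/[CH:9]=[C:7](\C)C=O` set beside `C=[C:2]=[CH:9][C:7](C)(C=O)[CH:1]=O`, the forecaster thought of a formyl group walking along a carbon chain. The drawn structures say what has to happen. C1 is the carbon of the aldehyde group that sits on C2. In the product this same carbon sits on C7, which then carries a methyl group and two aldehyde groups. C2-C1 breaks and C7-C1 forms. C9 lies between C2 and C7, and in the product C2 is the middle carbon of an allene. The whole change, with its labels, is `C=[C:2]([CH:1]=O)/[CH:9]=[C:7](\C)C=O>>C=[C:2]=[CH:9][C:7](C)(C=O)[CH:1]=O`.

The forecaster pictured C1 bridging the three-carbon unit of C2, C9 and C7, with a partial bond to each end. It reasoned that a shift of this kind has no easy one-step route and should carry a heavy penalty of its own. The forecaster thought that the carbonyl group on C1 would help by spreading out whatever character builds up on the moving carbon, and it expected that help to be slight. The forecaster argued that the product would lie above the reactant, since conjugation would be given up for an allene and a quaternary carbon. That should push the saddle point toward the product side, but the forecaster judged that the four-centred arrangement would keep both partial bonds long and close to each other in length. It concluded that the transition state would be central. From these thoughts the forecaster inferred its value for the barrier.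

Now to the optimised saddle point. The reacting atoms form a ring of four atoms there, and the structure has a single imaginary frequency of 658i cm-1. The bond that has to go comes up as C2-C1 at 2.08 Å at the transition state, starting from C2-C1 at 1.50 Å at the reactant end of the path. On this distance, the blind forecast of 2.10 Å for C2-C1 at the transition state was 0.02 Å too long, which counts as a hit. The new bond stands as C7-C1 at 2.16 Å, on its way to C7-C1 at 1.55 Å at the product end of the path. The blind forecast of 2.20 Å for C7-C1 at the transition state was 0.04 Å too long, which counts as a hit.

How far along is each bond when counted by bond order? A word on the bookkeeping: the charges are IAO charges and the bond orders are of Wiberg's kind, in the IAO basis, at B3LYP-D3(BJ)/def2-SVP. For the departing bond, C2-C1 has made 67% of its change in bond order at the transition state. For the arriving one, C7-C1 has made 34% of its change in bond order. In the calculation, on average the two forming and breaking bonds stand at 51% of their change in bond order. As to where the saddle point sits on the path, the blind forecast that the transition state would be central holds: this is a central transition state.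

What remains is the cost. The convention for the energies is this: barriers are counted from the minimum at the reactant end of the path; unless something else is named they are given in electronic energy, in the gas phase, at ωB97M-V/def2-TZVP//B3LYP-D3(BJ)/def2-SVP. The product end of the path shows a reaction energy in electronic energy between the minima at the two ends of the path at ωB97M-V/def2-TZVP//B3LYP-D3(BJ)/def2-SVP in the gas phase that comes to 14.8 kcal/mol. A look across the three methods comes next: the barrier in electronic energy above the minimum at the reactant end of the path in the gas phase, always with the saddle point and the minima on both sides as optimised at B3LYP-D3(BJ)/def2-SVP, comes to 66.9 kcal/mol at B3LYP-D3(BJ)/def2-SVP, 66.8 kcal/mol at M06-2X/def2-TZVP and 69.0 kcal/mol at ωB97M-V/def2-TZVP. For the height of the climb, the blind forecast of 43.0 kcal/mol for the barrier in electronic energy above the minimum at the reactant end of the path at ωB97M-V/def2-TZVP//B3LYP-D3(BJ)/def2-SVP in the gas phase was 26.0 kcal/mol too low.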